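The question: what does the step `CC[C:4]([CH2:9]C)([O-:3])[C:5](c1ccoc1)=[O:7]>>CC[C:4](=[O:3])[C@:5](c1ccoc1)([CH2:9]C)[O-:7]` do, bond by bond, and what does it cost?

On the left, C4 carries the alkoxide oxygen O3 and two ethyl groups, one of them bound through its methylene carbon C9. Next to C4 stands C5, the carbonyl carbon, which holds O7 and a furan ring. On the right, the ethyl group with C9 sits on C5, and the formal negative charge has passed from O3 to O7.

As drawn, from left to right, this step is an alpha-ketol rearrangement of an alkoxide, a carbon group passing from the carbinol carbon to the carbonyl carbon.

Reading the two structures side by side, C9-C5 forms and C4-C9 breaks. O3-C4 rises to a double bond, and C5-O7 drops to a single bond. Several things remain open. How long are the two bonds that carry C9 at the transition state? What motion takes the system across it? How far has each bond come, and where does the saddle point lie? How high is the barrier, and where does the step end?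

Start with the geometry. The breaking bond sets out as C4-C9 at 1.57 Å at the reactant end of the path, and the forming bond ends as C9-C5 at 1.56 Å at the product end of the path. The optimised transition state has C9-C5 at 2.18 Å and C4-C9 at 2.18 Å at the transition state.

The motion across this point is a mode with a single imaginary frequency of 255i cm-1. Within that mode, of the stretching of the two forming and breaking bonds in the imaginary mode, C9-C5 makes up 44%. The counterpart is that of the stretching of the two forming and breaking bonds in the imaginary mode, C4-C9 makes up 56%.

Now the electronic side of the shift, and the bond orders are of Wiberg's kind, in the IAO basis and the charges are IAO charges, at B3LYP-D3(BJ)/ma-def2-SVP (with p functions on hydrogen). What charge does the travelling carbon hold on its way? C9 carries a charge of -0.24 e on C9 at the reactant end of the path and a charge of -0.32 e on C9 at the transition state. Its old neighbour C4 has a charge of 0.22 e on C4 at the reactant end of the path and a charge of 0.29 e on C4 at the transition state, while its new neighbour C5 has a charge of 0.35 e on C5 at the reactant end of the path and a charge of 0.28 e on C5 at the transition state.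

How far has each bond come? The saddle point has C9-C5 with a bond order of 0.32 and C4-C9 with a bond order of 0.34. In terms of progress, C9-C5 has covered 33% of the way to its product bond order, and C4-C9 has covered 64% of the way to its product bond order. Which of the two has come further? C4-C9 is further along than C9-C5 at the transition state. Over both bonds, on average the two forming and breaking bonds stand at 48% of their change in bond order at the transition state, with a synchronicity of 0.68 at the transition state. As for its place between the two ends, the saddle point is central, and the path has a single stage.

That leaves the energies. Energies are given in electronic energy at ωB97M-V/def2-TZVP//B3LYP-D3(BJ)/ma-def2-SVP (with p functions on hydrogen) in a conductor-like polarizable continuum model of water and a barrier is counted from the minimum at the reactant end of the path, unless something else is named; the geometries were optimised in that medium too. The climb to the saddle point comes out as a barrier of 23.1 kcal/mol in electronic energy above the minimum at the reactant end of the path at ωB97M-V/def2-TZVP//B3LYP-D3(BJ)/ma-def2-SVP (with p functions on hydrogen) in a conductor-like polarizable continuum model of water.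

The step closes with a 1.0 kcal/mol reaction energy in electronic energy between the minima at the two ends of the path at ωB97M-V/def2-TZVP//B3LYP-D3(BJ)/ma-def2-SVP (with p functions on hydrogen) in a conductor-like polarizable continuum model of water.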